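For the step `C[CH:3](C)[O:7][NH:2]CO>>C[CH:3](C)[N@H+:2](CO)[O-:7]`, which bonds change at which atoms, and what does the calculation say of its barrier? The bond C3-N2 has to be made and the bond C3-O7 has to be broken. The steps of one class all share one pattern of changing bonds between the same elements; in this step a carbon-nitrogen bond forms and a carbon-oxygen bond breaks; the members are steps that start from one molecule, taken from two public data sets and computed anew. The sorting looks at the changing bonds and at which of them share an atom, at nothing beyond in the molecule; the members hold up to 10 non-hydrogen atoms. The reactant is an open chain that holds no ring and no formal charge. At one end stands an isopropyl group, whose central carbon C3 bears one hydrogen and two methyl groups. C3 is joined to O7, and O7 to N2, which places the two heteroatoms side by side in the chain. N2 carries one hydrogen and a hydroxymethyl group. C3 is the one atom common to both changing bonds, with O7 and N2 at their other ends. In the product C3 is bound to N2, which now bears four substituents: the isopropyl group, the hydroxymethyl group, its hydrogen and O7. N2 carries a formal positive charge and O7, now bonded to N2 alone, a formal negative charge, and the molecule as a whole is neutral. The four substituents on N2 differ from one another, and the product is drawn with one definite configuration at N2, a stereocentre that the reactant lacks. The two barriers are taken from the minimum at the reactant end of the path; one level serves throughout, B3LYP-D3(BJ)/def2-SVP, for geometries and harmonic frequencies too; free energies are for an ideal gas at 1 atm, 298.15 K; in this class one molecule passes through the saddle point. From electronic to Gibbs free energy a barrier adds three changes: zero-point energy, thermal enthalpy, and entropy times minus the temperature. This step's barrier goes from 73.7 kcal/mol in electronic energy to 71.9 kcal/mol in free energy: by -1.8 kcal/mol. -1.6 kcal/mol is the median correction over 111 of the class's steps, and -2.4 kcal/mol to -0.5 kcal/mol holds four in five of them; the step told here lies inside that range. For a further step of the class: its electronic barrier less 1.6 kcal/mol, margin 1.1 kcal/mol: enough in at least four of five counted steps. Here: 73.7 kcal/mol less 1.6 kcal/mol leaves 72.1 kcal/mol, against 71.9 kcal/mol computed: 0.2 kcal/mol apart, inside the margin.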